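What could the forecaster see? Only the drawn structures, the list of bonds that change, and the question. No length, no energy, no bond order from any calculation. I keep that in mind and read the structures myself.

The reactant is `OC[C@H:1]1[N:7]([CH3:6])[CH2:3]1`. It holds a three-membered ring of C1, N7 and C3. The methyl carbon C6 sits on N7. C1 carries the hydroxymethyl group. The product is `OC[C@H:1]([N:7]=[CH2:3])[CH3:6]`. I compare the two drawings. C6-C1 forms. C3-C1 breaks. C6-N7 breaks. N7-C3 rises to a double bond. The ring is gone in the product, and the methyl group sits on C1.

Now the forecaster's reasoning. The forecaster pictured the methyl carbon bridging between N7 and C1 at the transition state, with partial bonds to both neighbours. It reasoned that an alkyl group should migrate less easily than hydrogen, since it would lack a spherical orbital for the bridge. The forecaster thought that opening the small ring would help somewhat. It reasoned that the hydroxymethyl group would steady any electron deficiency at C1 slightly, and it judged that neither help would be enough to make the step cheap. The expected barrier was therefore one above that of ordinary bond-breaking steps. On geometry, the forecaster argued that C3-C1 would have to lengthen a good deal so that C3 could develop its double bond to N7. The forecaster pictured C6-C1 at a comparable distance, expected to be slightly longer since the methyl group would not have come to rest on C1. The forecaster assumed that both coupled changes would stand at about their middle, so it guessed a central transition state.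

The energies at B97-D3/def2-mSVP are electronic energies in the gas phase, each side as the set optimised it: the energies and the saddle point come from the data set of Grambow, Pattanaik and Green, which checked that the motion of the imaginary mode fits the bonds that change and reports no path followed down from the saddle point. Ours, at B3LYP-D3(BJ)/def2-SVP on the set's geometries, are the bond orders (Wiberg, IAO basis), the IAO charges and any energy named at that level.

I take the geometry before the energies. In the reactant I find a C3-C1 distance of 1.49 Å in the reactant and a C6-N7 distance of 1.46 Å. The reacting atoms form a ring of four atoms at the saddle point, and the vibration there has a single imaginary frequency of 692i cm-1. The new bond comes next: the optimised saddle point has a C6-C1 distance of 1.86 Å at the transition state, beside a C6-C1 distance of 1.53 Å in the product. The blind forecast of 2.20 Å for C6-C1 at the transition state was 0.34 Å too long. Now the ring bond, for which the same structure shows a C3-C1 distance of 1.53 Å. On that distance: the forecast of 2.15 Å for C3-C1 was 0.62 Å too long. The third bond has a C6-N7 distance of 1.96 Å.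

How far has each bond come? In shares of bond order: C6-C1 has made 56% of its change in bond order, and C6-N7 has made 63% of its change in bond order. For the ring bond, C3-C1 has made 11% of its change in bond order. That bond is less far along than the forecaster guessed when it put both coupled changes at about their middle. On average the three forming and breaking bonds stand at 43% of their change in bond order. As to where the saddle point stands: the blind forecast that the transition state would be central holds: the saddle point is central.

I glance at nitrogen's charge. The calculation puts -0.27 e on N7 in the reactant and -0.40 e on N7 at the transition state.

Now the energies. Between the two sides the calculation finds a -13.9 kcal/mol reaction energy. The way back has a reverse barrier of 100.4 kcal/mol above the product. The forward climb is a barrier above the reactant that comes to 86.5 kcal/mol. The blind forecast of 78.0 kcal/mol for the barrier was 8.5 kcal/mol too low.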